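A: Which bonds form and which break in this step, `CCSC1=N[C@H](C)C(=[O:8])N1c1c[c:6]([I:3])ccc1C.[Cu:4]<-1([N:5]2C(=[O:1])CCC2)<-[NH:2](CC[NH:7]1C)C>>[Cu:4]<-1([c:6]2cc(c(C)cc2)N2C(SCC)=N[C@H](C)C2=[O:8])([I:3])(<-[NH:7](CC[NH:2]1C)C)[N:5]1C(CCC1)=[O:1]`?

B: As drawn, Cu4-C6 and Cu4-I3 form while C6-I3 breaks. What happens here is the cleavage of an aryl-halogen bond at a neutral copper complex, an oxidative addition.

A: What sits on the metal at the start?

B: At the start Cu4 carries dimethylethylenediamine and a deprotonated pyrrolidinone. The two drawn molecules lie together as one complex at the start. The aryl halide is not yet bound to Cu4 at the start, and its approach is part of the climb. The benzene ring of the partner carries I3 on C6, a methyl group on the carbon para to C6, and a five-membered ring joined through its nitrogen. That ring bears an ethylsulfanyl group, a methyl group and the carbonyl oxygen O8.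

A: Which method?

B: The source of both energies and geometries is OrbMol v2 (a neural network potential). All three points were computed with paired spins, as a singlet.

A: What did the forecast reason?

B: The forecaster had the drawing, the kind of step, the method and a note on the starting form, but no number. The forecaster took Cu4 for an electron-rich centre, with the amidate nitrogen N5 pushing enough density onto the metal to allow insertion, yet the oxidised copper state still looked costly, and it reckoned on a substantial barrier and an uphill product. It thought the diamine had to bend as Cu4 reached a crowded five-coordinate arrangement, while its rigid chelate stayed bound and amine hydrogens offered slight stabilisation to the amidate or the iodide. At C6 it found both neighbouring ring positions carrying only hydrogen, and it judged the donating methyl and the mildly withdrawing heterocycle to cancel, leaving an ordinary aryl iodide with a weak C6-I3 bond. It also counted the contacts lost between arene and complex on the way to the saddle, and it saw that the gas phase gave the polarised saddle no help. For the product it set the strong new bonds to carbon and iodine against the cost of the oxidised metal, and the cost won. It pictured a fairly late saddle, with Cu4-C6 almost formed and C6-I3 well stretched.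

A: And the calculation?

B: OrbMol v2 approximates ωB97M-V/def2-TZVPD, and a small network trained at this level on like steps corrected the electronic energies. Zero-point energy is left out of the electronic energies. Gas-phase electronic energy is meant, measured from the starting minimum. The climb meets a 14.6 kcal/mol barrier. Only one starting conformer and arrangement of the partners was followed. The end lies 10.3 kcal/mol above the start. The product form pays 4.3 kcal/mol for the reverse step.

A: How did the forecast fare on the energies?

B: The guess of 26.0 kcal/mol for the barrier ended up 11.4 kcal/mol too high. The forecast of 10.0 kcal/mol for the end minus the start turned out 0.3 kcal/mol too low.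

A: And on the bonds that change?

B: Cu4-C6 is 2.07 Å in the transition structure and 1.91 Å in the product form. For Cu4-C6 at the transition state the guess came to 1.98 Å, 0.09 Å too short. At the saddle point Cu4-I3 is 2.55 Å, in the product form 2.49 Å. C6-I3 goes from 2.09 Å through 2.36 Å at the saddle to 2.90 Å. On C6-I3 in the transition structure the forecaster offered 2.42 Å, which is 0.06 Å too long.

A: What do the angles at the metal do?

B: The angle C6-Cu4-I3 is 60° at the transition state and 81° in the product form. At the transition state the angle N5-Cu4-C6 is 98°, in the product form 87°. Cu4-N5 moves from 1.99 Å at the saddle point to 1.94 Å in the product form.

A: What about the amine hydrogens?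

B: H7 and H2 sit on the diamine nitrogens, O8 on the five-membered ring of the partner, and O1 on the amidate. The contact H7···O8 is 2.1 Å in the reactant form, 4.5 Å at the transition state and 4.7 Å in the product form. H2···O1 is 2.0 Å in the reactant form, 1.8 Å at the saddle and 1.7 Å in the product form. This is one step of the cycle, from a complex taken as already formed. One nitrogen of the chelating ligand is held only loosely by copper once this step has ended.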